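Notes to self, so I can rebuild this step from the drawings alone. Start with the two partners. In `[O-:1][N+:2]#[C:8]C(F)(F)F`, C8 carries a trifluoromethyl group and is triple-bonded to N2. N2 is bonded to O1, with the positive formal charge on N2 and the negative one on O1. In `COC(=O)[C:7](=[O:5])C(F)F`, the carbonyl carbon C7 is double-bonded to O5 and carries a difluoromethyl group and the ester group, so it has three neighbours as drawn.

The reaction as drawn is `FC(F)(F)[C:8]#[N+:2][O-:1].COC(=O)[C:7](C(F)F)=[O:5]>>COC(=O)[C@@:7]1(C(F)F)[O:1][N:2]=[C:8](C(F)(F)F)[O:5]1`.

As drawn, from left to right, this step is a 1,3-dipolar cycloaddition of a nitrile oxide to a carbonyl group.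

Two bonds form, C8-O5 and O1-C7, so a ring closes. In `COC(=O)[C@@:7]1(C(F)F)[O:1][N:2]=[C:8](C(F)(F)F)[O:5]1` that ring has five atoms, in the sequence O1, N2, C8, O5, C7. O5-C7 drops to a single bond. C8 and N2 are joined by a double bond in the drawn ring, and C7 now has four neighbours, O1 and O5 among them, with the difluoromethyl group and the ester group still in place.

The transition state in the calculation is s-trans: the non-reacting carbonyl group on C7 has its oxygen on the side of its bond to C7 away from the double bond O5-C7.

Now for the numbers. In these notes, unless something else is named, barriers are counted from the complex of the two partners and given in electronic energy, in the gas phase, at B3LYP-D3(BJ)/def2-SVP. Likewise, charges are IAO charges and bond orders are Wiberg bond orders in the IAO basis.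

Where does the transition state lie? The transition state is reached at 39% of the stretch of the path in which the bonds change.

How far have the two forming bonds come at that point? Early or late is judged here by the bond orders: on average the two forming bonds have come 29% of their way at the transition state (early under 40%, late over 60%), which makes it early; the place on the way, in per cent of the stretch, is a second measure.

The atoms to watch at the saddle point are O5 on C8 and O1 on C7. In the calculation, at 39% of the stretch of the path in which the bonds change, the electronic energy at B3LYP-D3(BJ)/def2-SVP in the gas phase is 14.0 kcal/mol above the complex of the two partners, with C8-O5 at 1.93 Å (bond order 0.32), O1-C7 at 2.19 Å (0.26).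

How high is the saddle point? The climb comes out as a barrier of 14.0 kcal/mol above the complex of the two partners, in electronic energy at B3LYP-D3(BJ)/def2-SVP in the gas phase. Beside it stands a barrier of 14.8 kcal/mol above the complex of the two partners, in electronic energy at ωB97M-V/def2-TZVP//B3LYP-D3(BJ)/def2-SVP in the gas phase.

Along the path the bonds change in one stage.

On the other side of the saddle point, the bonds to look at are again C8-O5 and O1-C7. At 96% of the stretch of the path in which the bonds change, the electronic energy at B3LYP-D3(BJ)/def2-SVP in the gas phase is 21.4 kcal/mol below the complex of the two partners, with C8-O5 at 1.39 Å (bond order 1.00), O1-C7 at 1.57 Å (0.84). From the point at 96% of that stretch the energy has 8.1 kcal/mol yet to fall to the minimum at the product end of the path. For the whole step the calculation gives a -29.5 kcal/mol reaction energy between the minima at the two ends of the path, in electronic energy at B3LYP-D3(BJ)/def2-SVP in the gas phase. This step's reaction energy is better taken from ωB97M-V/def2-TZVP, which on the same geometries gives -39.1 kcal/mol.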